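What does the transition state of `C[C@H:9]1[N:1]=[N:6][CH2:3][CH:8]=[C:5]1F>>C/[CH:9]=[C:5](/F)[CH:8]=[CH2:3].[N:1]#[N:6]` look like, and how high is the barrier?

The forecaster's first thought on seeing these structures was that dinitrogen should be an extremely stable fragment to lose. Let us read the drawing slowly, as it had to. The reactant is a six-membered ring. Going round it from C9, you meet N1, N6, C3, C8 and C5. N1 and N6 are joined by a double bond, and C5 and C8 by another. C9 carries the methyl group, C5 carries the fluorine, and C3 is a methylene. On the right-hand side, C9-N1 and C3-N6 break, and N1 and N6 leave as dinitrogen. C9-C5 rises to a double bond, C8-C3 rises to a double bond, N1-N6 rises to a triple bond, and C5-C8 drops to a single bond.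

As drawn, from left to right, this step is a retro-Diels-Alder loss of dinitrogen from a 3,6-dihydropyridazine to a diene.

Now follow the forecaster's reasoning. The forecaster reasoned that the new diene should gain conjugation, and that the step should be strongly exothermic. It concluded that the transition state should be early. The two breaking bonds were expected to be stretched only moderately from their ground-state lengths. The forecaster argued that the two need not stretch equally. The methyl group should stabilise partial radical or cationic character at C9, so C9-N1 should be the longer one. C3-N6 should stay somewhat shorter, since its carbon is an unsubstituted methylene. The forecaster judged that an early transition state and a strong driving force should hold the barrier down.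

Now let us turn to the calculation and take the saddle point itself. The optimised structure has a single imaginary frequency of 525i cm-1, and the path has a single stage.

Next come the distances, one bond at a time. Along C9-N1 the path runs from a C9-N1 distance of 1.50 Å at the reactant end of the path to a C9-N1 distance of 1.89 Å at the transition state. The forecast of 2.18 Å for C9-N1 was 0.29 Å too long.

The other breaking bond, C3-N6, goes from a C3-N6 distance of 1.49 Å at the reactant end of the path to a C3-N6 distance of 1.81 Å at the transition state. The forecast of 2.05 Å for C3-N6 was 0.24 Å too long.

Put the two next to each other. C9-N1 at the transition state, 1.89 Å, is longer than C3-N6, 1.81 Å.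

Distances are one measure, and bond orders are another. The bond orders are of Wiberg's kind, in the IAO basis and the charges are IAO charges, at B3LYP-D3(BJ)/def2-SVP. The bond order of C9-N1 at the transition state, 0.54, is smaller than that of C3-N6, 0.60. Among the ring carbons, the saddle point has a bond order of 1.24 for C9-C5 at the transition state, a bond order of 1.27 for C8-C3 and a bond order of 1.53 for C5-C8. Between the two nitrogens stands a bond order of 2.37 for N6-N1.

How far have the breaking bonds come by this point? C9-N1 has covered 43% of the way to its product bond order, and C3-N6 has covered 39% of the way to its product bond order. The two breaking bonds have made 41% of their change in bond order on average. At the transition state, C9-N1 and C3-N6 are about equally far along. The motion across the saddle point tells the same bonds apart in its own way: C9-N1 makes up 48% of the stretching of the two breaking bonds in the imaginary mode, and C3-N6 makes up 52% of the stretching of the two breaking bonds in the imaginary mode. The blind forecast that the transition state would be early does not hold: the saddle point is central.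

That leaves the energies, and one convention comes first. Barriers are counted from the reactant at its lowest located minimum; unless something else is named they are given in electronic energy, in the gas phase, at ωB97M-V/def2-TZVP//B3LYP-D3(BJ)/def2-SVP. Set the two sides of the step against each other and the calculation gives a reaction energy of -38.1 kcal/mol in electronic energy between the separate, relaxed molecules of the two sides at ωB97M-V/def2-TZVP//B3LYP-D3(BJ)/def2-SVP in the gas phase.

How high, then, is the saddle point? The barrier in electronic energy above the reactant at its lowest located minimum in the gas phase, always with the saddle point and the minima on both sides as optimised at B3LYP-D3(BJ)/def2-SVP, comes to 12.2 kcal/mol at B3LYP-D3(BJ)/def2-SVP, 11.4 kcal/mol at B3LYP-D3(BJ)/6-31G(d), 15.4 kcal/mol at M06-2X/6-31G(d), 16.3 kcal/mol at ωB97X-D/6-311+G(d,p) and 15.9 kcal/mol at ωB97M-V/def2-TZVP. The blind forecast of 26.0 kcal/mol for the barrier in electronic energy above the reactant at its lowest located minimum at ωB97M-V/def2-TZVP//B3LYP-D3(BJ)/def2-SVP in the gas phase was 10.1 kcal/mol too high.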